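`COC(OC)[C@:1]1([O:9][C:3](SC)=[S:2])CC[CH2:5]1>>COC(OC)[C:1]1=[CH:5]CC1.CS[C:3](=[O:9])[SH:2]`

`CS[C:3](=[S:2])[O:9][C@@:1]1(C2OCCO2)CC[CH2:5]1>>CS[C:3]([SH:2])=[O:9].C1COC([C:1]2=[CH:5]CC2)O1`

Each of the two reactions drawn here, read from left to right, is a Chugaev elimination.

The single change between the two structures is the group on C1. The dimethoxymethyl member has there a carbon bearing one hydrogen and two separate methoxy groups; the 1,3-dioxolan-2-yl member has a carbon bearing one hydrogen and two oxygens that an ethylene bridge ties into a five-membered ring. Everything else is common to both reactants: each is a xanthate ester of a cyclobutanol, with C1 and C5 adjacent in the four-membered ring. C1 bears O9, O9 is bonded to C3, and C3 carries the thiocarbonyl sulfur S2 and a methylthio group. C5 bears the hydrogen H5. In both reactions H5-S2 forms, H5-C5 breaks and C1-O9 breaks. C5-C1 rises to a double bond, O9-C3 rises to a double bond, and C3-S2 drops to a single bond. At the transition state the reacting atoms form a ring of six atoms. The changed group stands directly on C1, a reacting atom, outside that ring. The products are a cyclobutene that keeps the group on its alkene carbon C1, and a methyl ester of dithiocarbonic acid, with O9 doubly bonded to C3, a thiol group at S2 bearing the former H5, and the methylthio group.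

The geometries come from B3LYP-D3(BJ)/def2-SVP for both levels; a barrier means, for both members, the height above the reactant at its lowest located minimum; all barriers here are electronic energies in the gas phase; two barriers that lie 1.0 kcal/mol or less apart count as too close to call.

At M06-2X/def2-TZVP the barrier is 43.3 kcal/mol for the dimethoxymethyl member and 41.1 kcal/mol for the 1,3-dioxolan-2-yl member; the gap is 2.2 kcal/mol, and the lower barrier is the 1,3-dioxolan-2-yl member's.

The dimethoxymethyl member's barrier stands at 41.6 kcal/mol and the 1,3-dioxolan-2-yl member's at 40.1 kcal/mol at ωB97M-V/def2-TZVP, a gap of 1.5 kcal/mol with the 1,3-dioxolan-2-yl member as the lower.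

Between M06-2X/def2-TZVP and ωB97M-V/def2-TZVP the two barriers move by -1.7 kcal/mol (the dimethoxymethyl member) and -1.0 kcal/mol (the 1,3-dioxolan-2-yl member); the gap, the 1,3-dioxolan-2-yl member's barrier less the dimethoxymethyl member's, goes from -2.2 kcal/mol to -1.5 kcal/mol: a move of 0.7 kcal/mol.

Across 74 counted pairs of 90 reactions in this class, by size, the median move is 1.7 kcal/mol for a barrier and 0.3 kcal/mol for a gap, and eight gaps of ten move by 0.5 kcal/mol or less; of the 55 pairs whose gap is called at M06-2X/def2-TZVP, the order is kept at ωB97M-V/def2-TZVP by 51, turned round by none and too close to call for 4; this pair is among those counted.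

With a further pair of the class in view, the gap at M06-2X/def2-TZVP carries over to ωB97M-V/def2-TZVP as it is, within 0.5 kcal/mol in eight cases of ten; against a gap's 0.3 kcal/mol, a barrier's own median move is 1.7 kcal/mol: twice as much or more; how true either level is lies outside these numbers.

The gap of this pair moves by 0.7 kcal/mol, which lies beyond the 0.5 kcal/mol of eight in ten; the pair's order holds: the 1,3-dioxolan-2-yl member has the lower barrier at M06-2X/def2-TZVP and at ωB97M-V/def2-TZVP.

How often such an estimate holds was counted on some computed cases of the class; for further cases it may hold less often.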